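Question: how does the computed barrier of the ring closure between `C[C:2]#[N+:5][O-:3]` and `O=[N+]([O-])/[CH:9]=[CH:8]/C(F)(F)F` depend on the level of theory at which it is evaluated?

Answer. Two bonds have to be made: C2-C8 forms and O3-C9 forms. In `C[C:2]#[N+:5][O-:3]` the carbon C2 carries a methyl group and is triply bonded to N5, which bears a formal positive charge; O3, attached to N5, bears the formal negative charge. In `O=[N+]([O-])/[CH:9]=[CH:8]/C(F)(F)F` the carbon C9 carries the nitro group and C8 carries the trifluoromethyl group. As the new bonds are made, C2-N5 drops to a double bond and C8-C9 drops to a single bond. The product `C[C:2]1=[N:5][O:3][C@H:9]([N+](=O)[O-])[C@H:8]1C(F)(F)F` is a ring of five members that holds one nitrogen and one oxygen atom. At the saddle point the reacting atoms C2, N5, O3, C9 and C8 form a ring of five atoms.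

The saddle point and the minima on both sides were optimised at B3LYP-D3(BJ)/def2-SVP in the gas phase; every other level is a single point on those geometries. Two questions are open. What does going to each of the other levels do to the barrier? How high is the barrier at each of them, and what is the reaction energy there?

On the convention: what follows is electronic energy at B3LYP-D3(BJ)/def2-SVP in the gas phase wherever nothing else is named, with each barrier counted from the separated molecules.

The shifts are taken one level at a time. In electronic energy in the gas phase, the change from B3LYP-D3(BJ)/def2-SVP to M06-2X/6-311+G(d,p)//B3LYP-D3(BJ)/def2-SVP raises the barrier, counted from the separated molecules, by 4.8 kcal/mol. In electronic energy in the gas phase, the change from B3LYP-D3(BJ)/def2-SVP to PBE0-D3(BJ)/def2-SVP//B3LYP-D3(BJ)/def2-SVP moves the barrier, counted from the separated molecules, by 0.2 kcal/mol, which counts as about the same.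

Now the barriers themselves, in the same order of levels. For the level of the geometries, the calculation gives a 3.2 kcal/mol barrier in electronic energy above the separated molecules at B3LYP-D3(BJ)/def2-SVP in the gas phase. The single points of the second level yield an 8.0 kcal/mol barrier in electronic energy above the separated molecules at M06-2X/6-311+G(d,p)//B3LYP-D3(BJ)/def2-SVP in the gas phase. Those of the third level yield a 3.0 kcal/mol barrier in electronic energy above the separated molecules at PBE0-D3(BJ)/def2-SVP//B3LYP-D3(BJ)/def2-SVP in the gas phase.

The reaction energies come next, again in that order. The optimised structures have a reaction energy in electronic energy between the separate, relaxed molecules of the two sides at B3LYP-D3(BJ)/def2-SVP in the gas phase that comes to -45.8 kcal/mol. The second level's single points come out with a reaction energy in electronic energy between the separate, relaxed molecules of the two sides at M06-2X/6-311+G(d,p)//B3LYP-D3(BJ)/def2-SVP in the gas phase that comes to -50.5 kcal/mol. The third level's single points come out with a reaction energy in electronic energy between the separate, relaxed molecules of the two sides at PBE0-D3(BJ)/def2-SVP//B3LYP-D3(BJ)/def2-SVP in the gas phase that comes to -52.0 kcal/mol.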